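`C/[N:7]=[C:1](\C)[CH-:9][N+:6]#[C:2]c1cccc([N+](=O)[O-])c1`

Bonds to make and break, C2-N7 and the rest by atom label, all read from this drawing: `C/[N:7]=[C:1](\C)[CH-:9][N+:6]#[C:2]c1cccc([N+](=O)[O-])c1>>C[n:7]1[c:1](C)[cH:9][n:6][c:2]1-c1cccc([N+](=O)[O-])c1`. The step drawn here, read from left to right, is a ring closure of a C-imidoyl nitrile ylide to an imidazole.

The left side is one open-chain molecule, the nitrile ylide, with a formal minus charge on C9 and a formal plus charge on N6. The right side is the imidazole, whose five-membered ring is made of N7, C1, C9, N6 and C2. Count of molecules: one on the left, one on the right, and the two sides hold the same atoms. On the left, C2 and N7 are four bonds apart along the chain, through N6, C9 and C1. C2-N7 is the one new bond: it joins the nitrile carbon C2 to the imine nitrogen N7, the two ends of that chain. No bond is lost outright. C1-N7, a double bond on the left, drops to a single bond. C9-C1, a single bond on the left, rises to a double bond, with the product written in alternating single and double bonds. C2-N6, a triple bond on the left, is a double bond in that same written form. The formal charges on C9 and N6 are gone on the right. At the reacting atoms, N7 carries a methyl group and C1 carries a second methyl group. C9 carries one hydrogen. C2 carries the aryl group, a phenyl ring with a nitro group meta to the carbon bonded to C2.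

A reaction energy here is the product side's energy less the reactant side's, taken between the reactant and the product, each at its lowest located minimum; in this class one molecule becomes another; the level is B3LYP-D3(BJ)/def2-SVP in the gas phase, for geometries and harmonic frequencies too; 298.15 K, every species an ideal gas at 1 atm. This step has an electronic reaction energy of -62.1 kcal/mol; in free energy it stands at -56.8 kcal/mol: a correction of +5.3 kcal/mol. The correction splits into +2.2 kcal/mol from zero-point energy and thermal enthalpy and +3.1 kcal/mol from the entropy term. Over all 14,077 computed steps in which one molecule becomes another, whatever their class, none larger than 26 non-hydrogen atoms, the middle one of the corrections is 0.0 kcal/mol; four in five stay between -1.7 kcal/mol and +2.8 kcal/mol; so a step of no known class is estimated by its electronic reaction energy unchanged, with 2.8 kcal/mol as the margin. In this class by itself 43 steps are counted: a median correction of +4.9 kcal/mol, with four in five from +4.0 kcal/mol to +5.7 kcal/mol; this step lies inside that range. The finer rule puts the reaction energy in free energy of a further step of the class at its electronic reaction energy plus 4.9 kcal/mol, margin 0.9 kcal/mol, as far as that range reaches from the median; the margins told here describe the correction's spread, not the reaction energy's accuracy. On this step the coarser rule adds nothing: -62.1 kcal/mol against -56.8 kcal/mol computed, 5.3 kcal/mol apart, outside the coarser rule's margin of 2.8 kcal/mol. By the class's rule the estimate is -62.1 kcal/mol plus 4.9 kcal/mol, or -57.2 kcal/mol: a gap of 0.4 kcal/mol to the computed -56.8 kcal/mol, inside that rule's margin of 0.9 kcal/mol; on this step the class's rule is the closer of the two.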